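What sits on the reacting atoms, and what stands next to them? The drawing to start from is `COC(=O)C[N:1]=[N+:8]=[N-:6].C/[CH:4]=[CH:7]/C=O>>COC(=O)C[N:1]1[N:8]=[N:6][C@H:4](C)[C@H:7]1C=O`. In the azide, N1 carries a methylene group, and that methylene group bears the ester group; N8 and N6 carry no further group. In the alkene, C4 bears a methyl group and C7 bears an aldehyde group.

The step drawn here, read from left to right, is a 1,3-dipolar cycloaddition of an azide to an alkene.

Two bonds form, N1-C7 and N6-C4. The carbon with the aldehyde group joins the nitrogen with the ester-bearing chain, and the carbon with the methyl group joins the end nitrogen. N1, N8, N6, C4 and C7 end up in a ring of five atoms as drawn. C7-C4 drops to a single bond, and N1-N8 drops to a single bond.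

What has to be known before anyone quotes a barrier for this step? How high is it, and how far does the number differ from one level to the next? The same two questions stand for the reaction energy.

A sceptic asks next where the structures come from. The saddle point and the minima on both sides were optimised at B3LYP-D3(BJ)/def2-SVP, and every other level here is a single point on those geometries. At the saddle point the reacting atoms form a ring of five atoms, and the aldehyde's carbonyl group is s-trans to the reacting C7-C4 double bond.

Energies are given in electronic energy at B3LYP-D3(BJ)/def2-SVP in the gas phase and a barrier is counted from the separated molecules, unless something else is named.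

What does the geometry's own level say of the step? The calculation gives a 10.4 kcal/mol barrier at B3LYP-D3(BJ)/def2-SVP in the gas phase, in electronic energy, above the separated molecules. What does a single point on the same saddle point say? The next level brings an 18.2 kcal/mol barrier at B3LYP/6-31G(d)//B3LYP-D3(BJ)/def2-SVP in the gas phase, in electronic energy, above the separated molecules. Another functional enters with a 13.2 kcal/mol barrier at M06-2X/6-31G(d)//B3LYP-D3(BJ)/def2-SVP in the gas phase, in electronic energy, above the separated molecules. That same method with another basis set brings a 15.5 kcal/mol barrier at M06-2X/6-311+G(d,p)//B3LYP-D3(BJ)/def2-SVP in the gas phase, in electronic energy, above the separated molecules. A third method, on its two basis sets, brings a 10.1 kcal/mol barrier at PBE0-D3(BJ)/def2-SVP//B3LYP-D3(BJ)/def2-SVP in the gas phase, in electronic energy, above the separated molecules. Its second basis set brings a 14.5 kcal/mol barrier at PBE0-D3(BJ)/def2-TZVP//B3LYP-D3(BJ)/def2-SVP in the gas phase, in electronic energy, above the separated molecules.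

Now the two ends of the step. What is the step worth in energy at the geometry's own level? The answer is a reaction energy of -26.0 kcal/mol at B3LYP-D3(BJ)/def2-SVP in the gas phase, in electronic energy, between the separate, relaxed molecules of the two sides. The single points on the same minima begin with a reaction energy of -20.0 kcal/mol at B3LYP/6-31G(d)//B3LYP-D3(BJ)/def2-SVP in the gas phase, in electronic energy, between the separate, relaxed molecules of the two sides. Next stands a reaction energy of -33.4 kcal/mol at M06-2X/6-31G(d)//B3LYP-D3(BJ)/def2-SVP in the gas phase, in electronic energy, between the separate, relaxed molecules of the two sides, and then a reaction energy of -30.2 kcal/mol at M06-2X/6-311+G(d,p)//B3LYP-D3(BJ)/def2-SVP in the gas phase, in electronic energy, between the separate, relaxed molecules of the two sides. The remaining two are a reaction energy of -33.3 kcal/mol at PBE0-D3(BJ)/def2-SVP//B3LYP-D3(BJ)/def2-SVP in the gas phase, in electronic energy, between the separate, relaxed molecules of the two sides and a reaction energy of -28.2 kcal/mol at PBE0-D3(BJ)/def2-TZVP//B3LYP-D3(BJ)/def2-SVP in the gas phase, in electronic energy, between the separate, relaxed molecules of the two sides.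

One question is left for the barrier: how large is each gap to the geometry's own level, and in which direction? Take the levels in the same order. To begin, set against B3LYP-D3(BJ)/def2-SVP, B3LYP/6-31G(d)//B3LYP-D3(BJ)/def2-SVP raises the barrier, counted from the separated molecules, by 7.8 kcal/mol; both barriers are in electronic energy in the gas phase. For the next pair, set against B3LYP-D3(BJ)/def2-SVP, M06-2X/6-31G(d)//B3LYP-D3(BJ)/def2-SVP raises the barrier, counted from the separated molecules, by 2.8 kcal/mol; both barriers are in electronic energy in the gas phase. The pair after it reads differently in its basis set: set against B3LYP-D3(BJ)/def2-SVP, M06-2X/6-311+G(d,p)//B3LYP-D3(BJ)/def2-SVP raises the barrier, counted from the separated molecules, by 5.1 kcal/mol; both barriers are in electronic energy in the gas phase. Then, set against B3LYP-D3(BJ)/def2-SVP, PBE0-D3(BJ)/def2-SVP//B3LYP-D3(BJ)/def2-SVP moves the barrier, counted from the separated molecules, by 0.3 kcal/mol: the two values count as about the same; both barriers are in electronic energy in the gas phase. The last pair remains: set against B3LYP-D3(BJ)/def2-SVP, PBE0-D3(BJ)/def2-TZVP//B3LYP-D3(BJ)/def2-SVP raises the barrier, counted from the separated molecules, by 4.1 kcal/mol; both barriers are in electronic energy in the gas phase.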